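`C[NH:3][CH:7]=O.N/[CH:2]=[CH:6]\O`

C7-C2, N3-C6 and N3-C7 are the bonds at stake in `C[NH:3][CH:7]=O.N/[CH:2]=[CH:6]\O>>C[NH:3][C@H:6](O)[C@H:2](N)[CH:7]=O`. A carbon-carbon bond forms, a carbon-nitrogen bond forms, a carbon-nitrogen bond breaks and a carbon-carbon double bond becomes a single bond: this pattern the step shares with the other members of its class, steps that start from two molecules, all from a public data set, all recomputed alike. For the class it counts which bonds change and which of them share an atom, nothing else in the molecules; no member has more than 10 non-hydrogen atoms.

What are the two molecules? The first is a formamide: N3 bears a methyl group and one hydrogen, and C7 bears one hydrogen and a doubly bonded oxygen. The second is a two-carbon alkene: C2 bears an amino group and one hydrogen, C6 bears a hydroxyl group and one hydrogen, and the amino and hydroxyl groups are drawn on the same side of the double bond.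

Which new partner does each reacting atom take? N3-C7 breaks and N3-C6 forms, which moves the nitrogen from the formyl carbon to the carbon with the hydroxyl group. C7-C2 forms, joining the formyl carbon to the carbon with the amino group. C6-C2 drops to a single bond.

What do the reacting atoms make at the saddle point? There N3, C7, C2 and C6 form a ring of four atoms.

What is new in the product? It has an open chain of three carbons. C6 now bears the methylamino group, the hydroxyl group and one hydrogen, and C2 bears the amino group, the formyl group and one hydrogen. Both are drawn as stereocentres.

Electronic energies in the gas phase, barriers from the separated molecules; both levels on geometries from B3LYP-D3(BJ)/def2-SVP. -5.9 kcal/mol: by so much this step's barrier moves from B3LYP/def2-SVP, 40.4 kcal/mol, to B3LYP-D3(BJ)/def2-SVP, 34.5 kcal/mol. Eight of ten of the 217 steps of its class computed alike show a move between -9.3 kcal/mol and -5.9 kcal/mol, with a median of -7.1 kcal/mol: this step lies at the upper edge of that span. What carries over to a next step computed alike is the barrier at B3LYP/def2-SVP plus the class's median, with an allowance of 2.2 kcal/mol, as an estimate of the barrier at B3LYP-D3(BJ)/def2-SVP: the sum lay that near in eight of ten or more of the steps counted. Left as it stands, this step's 40.4 kcal/mol at B3LYP/def2-SVP lies 5.9 kcal/mol from its barrier at B3LYP-D3(BJ)/def2-SVP; the sum with the median, 33.3 kcal/mol, is 1.2 kcal/mol off, within the allowance. The 217 steps counted include this step.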